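The question: how high is the barrier of the step `COC(=O)C[C:5](=[CH2:1])[CH2:4][O:6][C:8]#[N:7]>>COC(=O)C[C:5]([CH2:1][N:7]=[C:8]=[O:6])=[CH2:4]` at each of several levels of theory, with the structures kept from one optimisation?

At the saddle point the reacting atoms form a ring of six atoms: C1, C5, C4, O6, C8 and N7. In the reactant, C4 carries O6, O6 carries the cyano group through C8, and C8 is triply bonded to N7. C5 is double bonded to the methylene end C1 and also bears the methylene group that leads to the ester group. Reading across to the product, N7-C1 forms and O6-C4 breaks. C4-C5 rises to a double bond and C5-C1 drops to a single bond. C8-O6 rises to a double bond, and the triple bond N7-C8 becomes a double bond. The product has N7 on C1, with C8 double bonded to both N7 and O6. The step drawn here, read from left to right, is a [3,3]-sigmatropic rearrangement of an allylic cyanate or thiocyanate to an isocyanate or isothiocyanate.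

The saddle point and the minima on both sides were optimised at B3LYP-D3(BJ)/def2-SVP, and every other level is a single point on those geometries. What does going from this level to each of the others do to the barrier? How high is the barrier at each level? And what reaction energy comes out at each?

Unless something else is named, barriers are counted from the reactant at its lowest located minimum and given in electronic energy, in the gas phase, at B3LYP-D3(BJ)/def2-SVP. Take first the two levels that change only the basis set. In electronic energy in the gas phase, the change from B3LYP-D3(BJ)/def2-SVP to B3LYP-D3(BJ)/6-31G(d)//B3LYP-D3(BJ)/def2-SVP lowers the barrier, counted from the reactant at its lowest located minimum, by 1.3 kcal/mol. For the second of the pair, in electronic energy in the gas phase, the change from B3LYP-D3(BJ)/def2-SVP to B3LYP-D3(BJ)/def2-TZVP//B3LYP-D3(BJ)/def2-SVP lowers the barrier, counted from the reactant at its lowest located minimum, by 1.5 kcal/mol. Three levels with other functionals remain. To begin with, in electronic energy in the gas phase, the change from B3LYP-D3(BJ)/def2-SVP to PBE0-D3(BJ)/def2-TZVP//B3LYP-D3(BJ)/def2-SVP raises the barrier, counted from the reactant at its lowest located minimum, by 2.1 kcal/mol. Next, in electronic energy in the gas phase, the change from B3LYP-D3(BJ)/def2-SVP to ωB97M-V/def2-TZVP//B3LYP-D3(BJ)/def2-SVP raises the barrier, counted from the reactant at its lowest located minimum, by 4.8 kcal/mol. Finally, in electronic energy in the gas phase, the change from B3LYP-D3(BJ)/def2-SVP to ωB97X-D/def2-SVP//B3LYP-D3(BJ)/def2-SVP raises the barrier, counted from the reactant at its lowest located minimum, by 6.8 kcal/mol.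

Now the barriers themselves, level by level. With the saddle point and the minima on both sides kept as optimised at B3LYP-D3(BJ)/def2-SVP, the barrier in electronic energy above the reactant at its lowest located minimum in the gas phase comes to 16.3 kcal/mol at B3LYP-D3(BJ)/def2-SVP, 15.0 kcal/mol at B3LYP-D3(BJ)/6-31G(d), 14.8 kcal/mol at B3LYP-D3(BJ)/def2-TZVP, 18.4 kcal/mol at PBE0-D3(BJ)/def2-TZVP, 21.1 kcal/mol at ωB97M-V/def2-TZVP and 23.1 kcal/mol at ωB97X-D/def2-SVP.

There remain the two ends of the step, reactant and product, taken in the same order of levels. The geometry's own level comes first, with a -30.0 kcal/mol reaction energy in electronic energy between the reactant and the product, each at its lowest located minimum at B3LYP-D3(BJ)/def2-SVP in the gas phase. The first of the basis-set pair gives a -26.9 kcal/mol reaction energy in electronic energy between the reactant and the product, each at its lowest located minimum at B3LYP-D3(BJ)/6-31G(d)//B3LYP-D3(BJ)/def2-SVP in the gas phase. Its partner comes to a -27.4 kcal/mol reaction energy in electronic energy between the reactant and the product, each at its lowest located minimum at B3LYP-D3(BJ)/def2-TZVP//B3LYP-D3(BJ)/def2-SVP in the gas phase. Turning to the other functionals, the calculation has a -28.6 kcal/mol reaction energy in electronic energy between the reactant and the product, each at its lowest located minimum at PBE0-D3(BJ)/def2-TZVP//B3LYP-D3(BJ)/def2-SVP in the gas phase. Next stands a -25.1 kcal/mol reaction energy in electronic energy between the reactant and the product, each at its lowest located minimum at ωB97M-V/def2-TZVP//B3LYP-D3(BJ)/def2-SVP in the gas phase. The series closes with a -30.2 kcal/mol reaction energy in electronic energy between the reactant and the product, each at its lowest located minimum at ωB97X-D/def2-SVP//B3LYP-D3(BJ)/def2-SVP in the gas phase.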